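Before anything is claimed, what is certain? Both paths set out from one and the same molecule, `C[C:9](=[O:6])[C@@H:8](c1ccncc1)[SiH:1](C)C`, and that much can be read off the drawing. C8 carries a hydrogen, a pyridine ring and a dimethylsilyl group, and it is joined to C9, the carbon of a carbonyl group that also bears a methyl group. Both paths make and break the same bonds. Si1-O6 forms and Si1-C8 breaks. C8-C9 rises to a double bond, and C9-O6 drops to a single bond. The silicon group ends up on oxygen, and a carbon-carbon double bond stands where a carbon-oxygen double bond stood.

Where, then, do the paths part? They part in the name of the new alkene: one path ends in the Z-alkene `C/C(=C/c1ccncc1)O[SiH](C)C`, the other in the E-alkene `C/C(=C\c1ccncc1)O[SiH](C)C`. Written with labels, the Z-alkene path is `C[C:9](=[O:6])[C@@H:8](c1ccncc1)[SiH:1](C)C>>C/[C:9]([O:6][SiH:1](C)C)=[CH:8]/c1ccncc1` and the E-alkene path is `C[C:9](=[O:6])[C@@H:8](c1ccncc1)[SiH:1](C)C>>C/[C:9]([O:6][SiH:1](C)C)=[CH:8]\c1ccncc1`. The drawings stop there, and a sceptic has three things to ask. How far have the changing bonds come at each saddle point? How high is each barrier, counted from the common reactant? And what, if anything, separates the two transition states?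

The question of progress needs its terms defined: by bond order is meant the Wiberg bond order in the IAO basis, by charge the IAO charge, at B3LYP-D3(BJ)/def2-SVP. Does either saddle point sit close to the reactant or close to the product? In the calculation, the transition state is central in both paths.

Height is the next thing to pin down, and it needs a convention of its own. Unless something else is named, an energy here is an electronic energy at ωB97M-V/def2-TZVP on geometries from B3LYP-D3(BJ)/def2-SVP in the gas phase, and a barrier is counted from the reactant at its lowest located minimum. Both paths start from one reactant, and their two barriers can stand in one sentence. From the E-alkene path to the Z-alkene path the barrier in electronic energy above the reactant at its lowest located minimum at ωB97M-V/def2-TZVP//B3LYP-D3(BJ)/def2-SVP in the gas phase goes up by 3.9 kcal/mol, from 27.1 kcal/mol to 31.0 kcal/mol. What verdict may be drawn from that gap? The E-alkene path is favoured over the Z-alkene path, of the paths computed.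

The sceptic's next demand is a difference between the two transition states. Is it to be found in the progress of the bonds, or in the charge on silicon? The calculation finds that the two paths are about the same in the mean share of their change in bond order that the two forming and breaking bonds have made, the charge on Si1 and the synchronicity, all at the transition state. Where else can one look? O6 is the atom that takes up silicon, and its charge is the next thing to check. The charge on O6 at the E-alkene transition state, -0.49 e, is more negative than that at the Z-alkene transition state, -0.46 e. For the carbon that gives up silicon, the computed values are a charge of -0.37 e on C8 at the E-alkene transition state and a charge of -0.39 e on C8 at the Z-alkene transition state. How do the breaking and the forming bond stand against each other on the E-alkene path? Si1-C8 and Si1-O6 are about equally far along at the E-alkene transition state.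

One matter lies beyond the saddle points: the two products themselves, each a separate molecule with an energy of its own. How do the two reaction energies stand? The reaction energy in electronic energy between the separate, relaxed molecules of the two sides at ωB97M-V/def2-TZVP//B3LYP-D3(BJ)/def2-SVP in the gas phase on the Z-alkene path, -11.1 kcal/mol, is lower than that on the E-alkene path, -9.8 kcal/mol. One check remains: how much of the barrier gap hangs on the method behind the energies? The barrier in electronic energy above the reactant at its lowest located minimum at B3LYP-D3(BJ)/def2-SVP in the gas phase on the Z-alkene path, 33.8 kcal/mol, is higher than that on the E-alkene path, 30.1 kcal/mol.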